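`CO[Si](OC)(OC)/[C:5](=[CH:1]/[CH:7]=[CH2:8])[CH:6]=[CH2:9]>>CO[Si](OC)(OC)[C:5]1=[CH:6][CH2:9][CH2:8][CH:7]=[CH:1]1`

`N#Cc1cccc(/[C:5](=[CH:1]/[CH:7]=[CH2:8])[CH:6]=[CH2:9])c1>>N#Cc1cccc([C:5]2=[CH:6][CH2:9][CH2:8][CH:7]=[CH:1]2)c1`

The two reactions drawn here belong to one class: read from left to right, each is a 6 pi electrocyclic ring closure.

The trimethoxysilyl member and the 3-cyanophenyl member share one carbon skeleton: an open chain of six carbons, running C9, C6, C5, C1, C7, C8, with three double bonds along it. C8 and C9 are the two methylene ends of the chain. They join, and the new C8-C9 bond closes the ring. No bond breaks as drawn. In the same step, C6-C9, C8-C7 and C1-C5 each drop to a single bond, while C5-C6 and C7-C1 each rise to a double bond.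

The one thing changed from member to member is the group on C5. In the trimethoxysilyl member, that group is a silicon atom carrying three methoxy groups, bonded to C5 through the silicon. In the 3-cyanophenyl member, it is a benzene ring bonded to C5, with a cyano group meta to that bond. C5 gets no new partner, but it is an atom whose two chain bonds both change order, and a single carbon, C6, stands between it and C9. Each product is a cyclohexadiene, a six-membered carbon ring with two double bonds, and the group stays on a carbon of one of those double bonds.

Two barriers that lie 1.0 kcal/mol or less apart count as too close to call; the energies at both levels rest on the geometries optimised at B3LYP-D3(BJ)/def2-SVP; every barrier below is an electronic energy in the gas phase; the zero of both barriers is the reactant at its lowest located minimum.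

For the trimethoxysilyl member the barrier at B3LYP-D3(BJ)/def2-SVP is 27.9 kcal/mol, for the 3-cyanophenyl member it is 26.6 kcal/mol: the 3-cyanophenyl member has the lower barrier, by 1.3 kcal/mol.

At ωB97M-V/def2-TZVP the barrier is 29.7 kcal/mol for the trimethoxysilyl member and 29.2 kcal/mol for the 3-cyanophenyl member, a gap of 0.5 kcal/mol: too close to call.

The change from B3LYP-D3(BJ)/def2-SVP to ωB97M-V/def2-TZVP moves the trimethoxysilyl member's barrier by +1.8 kcal/mol and the 3-cyanophenyl member's by +2.6 kcal/mol; the 3-cyanophenyl member's barrier less the trimethoxysilyl member's makes a gap of -1.3 kcal/mol before the change and of -0.5 kcal/mol after, a move of 0.8 kcal/mol.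

Across 114 counted pairs of 94 reactions in this class, barriers move by 2.4 kcal/mol in the median, gaps by 0.7 kcal/mol, each taken without its sign; in eight of ten pairs the gap moves by 1.4 kcal/mol at most; of the 77 pairs whose gap is called at B3LYP-D3(BJ)/def2-SVP, the order at ωB97M-V/def2-TZVP is the same in 47, the reverse in none and too close to call in 30; the count takes in this pair too.

If a further pair of this class is in question, take the gap at B3LYP-D3(BJ)/def2-SVP as the estimate of the gap at ωB97M-V/def2-TZVP, usually to within 1.4 kcal/mol; a barrier by itself moves by 2.4 kcal/mol in the median, at least twice as far as a gap (0.7 kcal/mol); what is counted is what the change of level does to a pair's gap, not the error of either level.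

Worked on this pair: a move of 0.8 kcal/mol, within the allowance of 1.4 kcal/mol; the 3-cyanophenyl member has the lower barrier at B3LYP-D3(BJ)/def2-SVP; at ωB97M-V/def2-TZVP the two are too close to call.

How often such an estimate holds was counted on some computed cases of the class; for further cases it may hold less often.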